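`O=Cc1ccc([C:10]2=[CH:5][C:7](=[O:6])[C:1](=[O:8])[O:4]2)cc1`

A para-formylphenyl group sits on C10, a hydrogen on C5, and carbonyl oxygens on C7 and C1 of the ring in the reactant, and the step as drawn is `O=Cc1ccc([C:10]2=[CH:5][C:7](=[O:6])[C:1](=[O:8])[O:4]2)cc1>>O=Cc1ccc([C:10]([CH:5]=[C:7]=[O:6])=[O:4])cc1.[C-:1]#[O+:8]`. As drawn, from left to right, this step is a loss of carbon monoxide from a furan-2,3-dione to an alpha-oxoketene. The reactant `O=Cc1ccc([C:10]2=[CH:5][C:7](=[O:6])[C:1](=[O:8])[O:4]2)cc1` holds one five-membered ring of four carbons and one oxygen, and the path around it runs from C10 through C5, C7, C1 and O4 back to C10. C10 and C5 share the carbon-carbon double bond of this ring. C10 is also bonded to the ring oxygen O4 and to the benzene ring, whose para position carries the aldehyde group; this aldehyde group is the same on both sides of the reaction. C5 bears the one hydrogen of the five-membered ring. C7 is a ketone carbon, placed between C5 and C1 and double-bonded to O6. C1 is bonded to C7, O8 and O4, and with these two oxygens it forms the ester group of the ring, adjacent to the ketone. O4 links this ester carbon to C10. The products are `[O:6]=[C:7]=[CH:5][C:10](=[O:4])c1ccc(C=O)cc1` and carbon monoxide, `[C-:1]#[O+:8]`. Two bonds break, O4-C1 and C1-C7, and both of them belong to C1. The ring opens and C1 leaves with O8, while C1-O8 rises to a triple bond. In the open chain, O4-C10 rises to a double bond, C5-C10 drops to a single bond, and C7-C5 rises to a double bond. C10 now bears a ketone oxygen and the para-formylphenyl group, and C7 is the ketene carbon, double-bonded to both C5 and O6. Electronic energies in the gas phase, barriers from the reactant at its lowest located minimum; both levels on geometries from B3LYP-D3(BJ)/def2-SVP. This step's barrier reads 28.1 kcal/mol at B3LYP-D3(BJ)/def2-SVP and 27.7 kcal/mol at ωB97M-V/def2-TZVP, a move by -0.4 kcal/mol. The class's own record, 219 steps computed alike: a median move of -0.5 kcal/mol, eight of ten from -2.4 kcal/mol to +0.3 kcal/mol: this step lies inside that span. A small median move, -0.5 kcal/mol: on a next step of this class computed alike allow for 1.9 kcal/mol around the barrier at B3LYP-D3(BJ)/def2-SVP with the median added: so near the sum came to the barrier at ωB97M-V/def2-TZVP in eight of ten or more of these steps. This step's own sum, 27.6 kcal/mol, misses its barrier at ωB97M-V/def2-TZVP by 0.1 kcal/mol: within the allowance.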